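Question: for the addition of `[CH:8]#[N+:1][NH-:3]` to `C[C:9](C)=[CH:7]C#N`, how does the computed barrier differ from one level of theory to another when all structures stay those of a single optimisation?

Two bonds have to be made. C8-C9 forms, and N3-C7 forms. No bond of the drawn structures is broken outright. C8-N1, drawn triple in `[CH:8]#[N+:1][NH-:3]`, drops to a double bond. C9-C7, drawn double in `C[C:9](C)=[CH:7]C#N`, drops to a single bond. C9 carries the two methyl groups and C7 carries the cyano group, so the carbon end C8 of the three-atom partner meets the dimethyl carbon, and the nitrogen end N3, which holds the formal negative charge, meets the carbon next to the cyano group. The product `C[C:9]1(C)[CH:8]=[N:1][NH:3][C@@H:7]1C#N` is a ring of five members. At the saddle point the reacting atoms C8, N1, N3, C7 and C9 form a ring of five atoms.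

The saddle point and the minima on both sides were optimised at B3LYP-D3(BJ)/def2-SVP in the gas phase; every other level is a single point on those structures. As a convention, energies are given in electronic energy at B3LYP-D3(BJ)/def2-SVP in the gas phase, unless something else is named, and a barrier is counted from the separated molecules.

What does each change of level do to the barrier, and how high does the barrier stand at each? Start with the dispersion term: at B3LYP-D3(BJ)/def2-SVP, in electronic energy, the D3(BJ) dispersion term lowers the barrier, counted from the separated molecules, by 7.1 kcal/mol. Next, the same method with the other basis set: set against B3LYP-D3(BJ)/def2-SVP, B3LYP-D3(BJ)/def2-TZVP//B3LYP-D3(BJ)/def2-SVP raises the barrier, counted from the separated molecules, by 2.8 kcal/mol, both in electronic energy in the gas phase. Then comes the third method: set against B3LYP-D3(BJ)/def2-SVP, M06-2X/6-31G(d)//B3LYP-D3(BJ)/def2-SVP moves the barrier, counted from the separated molecules, by 0.9 kcal/mol, which counts as about the same, both in electronic energy in the gas phase. For the remaining one, set against B3LYP-D3(BJ)/def2-SVP, PBE0-D3(BJ)/def2-TZVP//B3LYP-D3(BJ)/def2-SVP raises the barrier, counted from the separated molecules, by 1.5 kcal/mol, both in electronic energy in the gas phase.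

Now the barriers themselves, in the same order. At the geometry's own level the calculation finds a barrier in electronic energy above the separated molecules at B3LYP-D3(BJ)/def2-SVP in the gas phase that comes to 5.1 kcal/mol. With the dispersion term left out, the result is a barrier in electronic energy above the separated molecules at B3LYP/def2-SVP//B3LYP-D3(BJ)/def2-SVP in the gas phase that comes to 12.2 kcal/mol. The single point that follows has a barrier in electronic energy above the separated molecules at B3LYP-D3(BJ)/def2-TZVP//B3LYP-D3(BJ)/def2-SVP in the gas phase that comes to 7.8 kcal/mol. Behind it stands a barrier in electronic energy above the separated molecules at M06-2X/6-31G(d)//B3LYP-D3(BJ)/def2-SVP in the gas phase that comes to 6.0 kcal/mol. The list closes with a barrier in electronic energy above the separated molecules at PBE0-D3(BJ)/def2-TZVP//B3LYP-D3(BJ)/def2-SVP in the gas phase that comes to 6.6 kcal/mol.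

How much energy does closing the ring set free? At the geometry's own level the computed answer is a -53.5 kcal/mol reaction energy in electronic energy between the separate, relaxed molecules of the two sides at B3LYP-D3(BJ)/def2-SVP in the gas phase. Next to it stands a -46.7 kcal/mol reaction energy in electronic energy between the separate, relaxed molecules of the two sides at B3LYP/def2-SVP//B3LYP-D3(BJ)/def2-SVP in the gas phase. Then comes a -47.6 kcal/mol reaction energy in electronic energy between the separate, relaxed molecules of the two sides at B3LYP-D3(BJ)/def2-TZVP//B3LYP-D3(BJ)/def2-SVP in the gas phase. The fourth entry is a -63.8 kcal/mol reaction energy in electronic energy between the separate, relaxed molecules of the two sides at M06-2X/6-31G(d)//B3LYP-D3(BJ)/def2-SVP in the gas phase. The fifth is a -58.0 kcal/mol reaction energy in electronic energy between the separate, relaxed molecules of the two sides at PBE0-D3(BJ)/def2-TZVP//B3LYP-D3(BJ)/def2-SVP in the gas phase.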